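A: In `c1cncc(-c2cc[n:9][c:3]([N:8]=[N+:4]=[N-:2])c2)c1>>c1cncc(-c2cc[n:9]3[n:2][n:4][n:8][c:3]3c2)c1` the one bond to make is N9-N2, from the ring nitrogen to the terminal nitrogen of the azide group, and the drawing shows no bond that breaks.

B: So the azide chain stays attached?

A: It does. N8 stays on C3, N4 stays on N8 and N2 stays on N4, so the three azide nitrogens keep their sequence from reactant to product.

B: Where do N9 and C3 stand relative to each other?

A: They are neighbours in the six-membered ring, and C3 carries the azide group, so a bond from N2 to N9 closes a loop through the chain.

B: What size of ring does that close?

A: Five atoms: N9, N2, N4, N8 and C3. This ring shares N9 and C3 with the six-membered ring, and the product is a fused tetrazole.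

B: What happens to C3-N8?

A: In the reactant it is drawn as a single bond from the ring to the chain. In the product it lies inside the tetrazole ring, where C3-N8 gains double-bond character.

B: And the formal charges as drawn?

A: The reactant carries a plus on N4 and a minus on N2, and the product is drawn with neither.

B: What about the other ring?

A: The other six-membered ring stands on the ring carbon opposite N9, bears no labelled atom and is drawn unchanged.

B: How high is the pass from one structure to the other?

A: Each number in a solvent rests on single points at the gas-phase geometries, in electronic energy at B3LYP-D3(BJ)/def2-SVP, and is set against the gas phase; the barrier is counted from the minimum at the reactant end of the path; up to 0.5 kcal/mol counts as about the same.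

B: For the closure of N9-N2, the calculation finds a barrier of 20.7 kcal/mol in the gas phase.

A: In acetonitrile the conductor-like model lowers the barrier by 1.4 kcal/mol and SMD lowers it by 2.3 kcal/mol.

B: In toluene the conductor-like model lowers the barrier by 0.8 kcal/mol and SMD lowers it by 1.4 kcal/mol.

A: Acetonitrile leaves the barrier 0.6 kcal/mol below where toluene leaves it, both in the conductor-like model.

B: By charge is meant the IAO charge.

A: The labelled atoms are the ring nitrogen N9, the ring carbon C3 and the azide nitrogens N8, N4 and N2, and at them N9-N2 forms, C3-N8 gains double-bond character, N8-N4 loses double-bond character and N4-N2 changes its bond order.

B: At the transition state the labelled atoms bear 0.38 e less charge, signs aside, than at the reactant end of the path.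

A: In every 100 steps computed alike whose labelled atoms bear over 0.10 e less charge, signs aside, at the transition state, acetonitrile in the conductor-like model lowers the barrier in 31, raises it in 34 and leaves it about the same in 35: this step belongs to the 31 with the lower barrier; in SMD acetonitrile lowers this step's barrier.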